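Which bonds have to be made and broken in `C1COC([C:8]2=[CH:9][CH:5]=[CH:1][CH2:3][S:2]2)O1>>C1COC([C:8](=[S:2])/[CH:9]=[CH:5]\[CH:1]=[CH2:3])O1`, at S2-C3 and around it? The step drawn here, read from left to right, is a six-electron ring opening of a 2H-thiopyran, in which the bond from sulfur to the saturated ring carbon breaks, to an open-chain thiocarbonyl compound with a cis middle double bond. One bond breaks, S2-C3, and none forms. What does the molecule on the left look like? It is a six-membered ring of S2, C3, C1, C5, C9 and C8. C3 is the methylene carbon, bearing two hydrogens and bonded to S2 and C1. C8 bears no hydrogen: it is bonded to S2, double-bonded to C9, and carries a dioxolane ring, a five-membered ring joined through the carbon between its two oxygens. C9, C5 and C1 each bear one hydrogen, and the ring's second double bond is C1-C5. What happens to the bonds once S2-C3 breaks? S2-C8 rises to a double bond, which gives the thiocarbonyl group. C9-C8 drops to a single bond, and C5-C9 rises to a double bond. C1-C5 drops to a single bond, and C3-C1 rises to a double bond. And what do you find at the ends of the new chain? S2 is bonded to C8 alone, and C3 is a methylene end. In the steps of this class one molecule passes through the saddle point; either barrier is a height above the reactant at its lowest located minimum; energies, harmonic frequencies and geometries are from B3LYP-D3(BJ)/def2-SVP, the gas ideal, 1 atm, 298.15 K. The Gibbs free energy of activation is the electronic barrier plus the changes in zero-point energy and thermal enthalpy, plus the entropy term, which is minus the temperature times the change in entropy. -1.8 kcal/mol: that is the correction of this step, whose barrier is 26.8 kcal/mol in electronic energy and 25.0 kcal/mol in free energy. By itself the entropy term is -0.4 kcal/mol: on one molecule's way to the saddle point, translation and nearly all rotation stay as they were. With 290 of the class's steps counted the median correction is -1.6 kcal/mol; four in five range from -2.0 kcal/mol to -1.2 kcal/mol; the step told here lies inside that range. The class's lesson for a further step: electronic barrier less 1.6 kcal/mol for the barrier in free energy; a margin of 0.4 kcal/mol covered at least four in five counted steps. 26.8 kcal/mol less 1.6 kcal/mol leaves 25.2 kcal/mol; computed: 25.0 kcal/mol; the gap, 0.2 kcal/mol, lies inside the margin. On the same geometries the more reliable ωB97M-V/def2-TZVP gives this step an electronic barrier of 34.6 kcal/mol.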